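`C[CH2:4][CH:1]=O.NC(N)[NH2:5]`

The ring of four atoms in which the bonds change at the saddle point runs through C1, N5, H5 and C4, in the step `C[CH2:4][CH:1]=O.NC(N)[NH2:5]>>NC(N)[NH:5][CH:1]=O.C[CH3:4]`. A carbon-hydrogen bond forms, a carbon-nitrogen bond forms, a carbon-carbon bond breaks and a hydrogen-nitrogen bond breaks: this step and the other members of its class, steps that start from two molecules, taken from a public data set and computed anew, share this pattern of bonds. Of a structure only the changing bonds, and which of them have an atom in common, decide on membership; 10 non-hydrogen atoms is the largest member's size.

One reactant, `C[CH2:4][CH:1]=O`, is propanal. Its carbonyl carbon C1 carries a double-bonded oxygen and one hydrogen, and it is joined to the methylene carbon C4, which bears the terminal methyl group. The other reactant, `NC(N)[NH2:5]`, has a central carbon with one hydrogen and three amino groups; N5 is the nitrogen of one of these groups, and H5 is one of its two hydrogens. C4-C1 breaks at the carbonyl carbon, and N5-H5 breaks at the amino group. N5-C1 forms and H5-C4 forms in the same step. The new N5-C1 bond gives `NC(N)[NH:5][CH:1]=O`, a formamide in which C1 bears oxygen, hydrogen and N5, and N5 bears C1, the central carbon and one hydrogen. The new H5-C4 bond gives `C[CH3:4]`, ethane, with the former H5 on C4 in the place of C1.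

One level throughout, B3LYP-D3(BJ)/def2-SVP, gas phase, geometries and harmonic frequencies included; in this class two molecules meet at the saddle point; each barrier is taken from the separated molecules. A barrier with zero-point energy is the electronic barrier plus the change in the energy that vibrations retain at absolute zero. In electronic energy the barrier is 56.9 kcal/mol, with zero-point energy 55.2 kcal/mol: this step's correction comes to -1.7 kcal/mol. Counted over 88 of the class's steps, the correction has a median of -1.9 kcal/mol; the middle four fifths reach from -2.9 kcal/mol to -0.5 kcal/mol; the step told here lies inside that range. To estimate a further step of this class, take 1.9 kcal/mol off its electronic barrier and expect to be within 1.4 kcal/mol, as for at least four in five counted steps. For this step the median correction gives 55.0 kcal/mol, the computed barrier 55.2 kcal/mol: a gap of 0.2 kcal/mol, inside the margin. With the geometries unchanged, a better level, ωB97M-V/def2-TZVP, gives this step an electronic barrier of 65.6 kcal/mol.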